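How far along its path does the saddle point of this step lie, and where does that place the step among others of its kind? The path begins at its reactant end, where every bond of the ring is still intact and none has started to change. The reaction followed along that path is `C[C:3]1(C)[C:5](=O)[O:9][C@H:8]1c1cccc([N+](=O)[O-])c1>>C[C:3](C)=[CH:8]c1cccc([N+](=O)[O-])c1.O=[C:5]=[O:9]`. The step drawn here, read from left to right, is a loss of carbon dioxide from a beta-lactone ([2+2] cycloreversion to an alkene).

The reactant, `C[C:3]1(C)[C:5](=O)[O:9][C@H:8]1c1cccc([N+](=O)[O-])c1`, is one molecule built around a four-membered ring of three carbons and one oxygen; going round the ring, the atoms are C3, C5, O9 and C8. C5 is the carbonyl carbon of the lactone: it holds an oxygen outside the ring by a double bond and is joined to the ring oxygen O9 by a single bond. O9 carries nothing beyond its two ring neighbours, C5 and C8. C3 is a quaternary carbon, bearing two methyl groups in addition to its ring neighbours C5 and C8. C8 is the stereocentre of the molecule as drawn: it bears one hydrogen and a phenyl ring, and that phenyl ring has a nitro group meta to the carbon joined to C8.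

Two ring bonds break in this step, C3-C5 and C8-O9, and these two share no atom. The remaining two ring bonds stay in place: C3-C8 rises to a double bond, and O9-C5 rises to a double bond. No new connection appears between atoms that were apart in the reactant. The ring therefore comes apart into two pairs of atoms, C3 with C8 and C5 with O9.

The pair C3 and C8 ends up in the alkene `C[C:3](C)=[CH:8]c1cccc([N+](=O)[O-])c1`, where C3 carries its two methyl groups and C8 keeps its hydrogen and its nitro-substituted phenyl ring. C8 is no stereocentre in this product. The pair C5 and O9 leaves as carbon dioxide, `O=[C:5]=[O:9]`, in which C5 holds O9 and the former carbonyl oxygen by double bonds. No hydrogen moves, and each methyl group and the phenyl ring stay on the carbons that bear them in the reactant.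

Counted from the minimum at the reactant end of the path, the energies are electronic, at B3LYP-D3(BJ)/def2-SVP in the gas phase; how far a bond has come is measured by the share made of its change in Wiberg bond order from end to end of the path. 38.9 kcal/mol is the barrier, -16.1 kcal/mol the reaction energy. The saddle point has C3-C5 at 1.75 Å (bond order 0.58) and C8-O9 at 2.20 Å (bond order 0.18). The 142 steps of its class, computed alike, have a median of 59% for how far the two breaking bonds have come at the saddle point, and eight of ten lie between 57% and 60%; here it is 58% on the mean: this step lies at the lower edge of that span, within a point of its end. Of these steps the half with a reaction energy of -14.7 kcal/mol or under has its saddle points at a median of 59%, the other half at 59%: within a point of each other: in this class the two halves do not part; this step is of the more downhill half. Beside two other classes computed alike, from the most downhill on, each with its median reaction energy and the median of how far the bonds have come at its saddle points: a 1,3-dipolar cycloaddition of an azimine to an alkyne, 158 steps: -51.5 kcal/mol, 30%; this step's class, 142 steps: -14.7 kcal/mol, 59%; a loss of dihydrogen from a cyclohexa-1,4-diene to an arene, 45 steps: -3.4 kcal/mol, 47%. Of every 100 steps of this step's class 0 have the bond in C3-C5's place further along at the saddle point, 98 the one in C8-O9's place, and in 2 the two are level or no call can be made; in this step C8-O9 is the further along. In this step's class the bonds have come within 2 points of the class's median in eight of ten or more of the steps: so much to allow for on a next step of the class.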